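Put yourself in the forecaster's seat. You see the two structures, the bonds that change, the level, the medium and the question. You see no number from the calculation: no energy, no length, no charge. Here is the reaction as drawn: `N#Cc1ccc([N:5]=[N+:9]=[N-:3])cc1.C[C:8]#[C:7]Br>>C[c:8]1[n:5](-c2ccc(C#N)cc2)[n:9][n:3][c:7]1Br`.

As drawn, from left to right, this step is a 1,3-dipolar cycloaddition of an azide to an alkyne. Partner A is `N#Cc1ccc([N:5]=[N+:9]=[N-:3])cc1`, which bears N3, N5 and N9, and partner B is `C[C:8]#[C:7]Br`, which bears C7 and C8. Now read the labels. N5 carries the aryl ring with its cyano group, and N3 is the free end of the azide. C7 carries the bromine and C8 carries the methyl group. Two bonds must form, N5-C8 and N3-C7. The product is a five-membered ring of three nitrogens and two carbons.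

What would you say about the barrier from these drawings alone? The forecaster judged that neither partner was strongly activated. It reasoned that the halogen would make the bond to N3 favourable. The forecaster inferred a barrier above the complex of the two partners from these points.

And what about the lengths of the forming bonds? The forecaster mistook the terminal nitrogen for the more nucleophilic end, which in an azide is the substituted nitrogen, here N5. From that premise it reasoned that the bromine-bearing carbon would accept the terminal nitrogen readily. The forecaster expected N5, with its aryl group, to be less willing to bond to the methyl carbon. N3-C7 should therefore be the shorter of the two at the saddle point, and N5-C8 should be the longer.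

Where on the path would that saddle point lie? The forecaster pictured both forming bonds still long and the ring only partly developed. It concluded that the transition state would be central.

Now open the calculation. What shape has the path? The path has a single stage. How high is the climb? The setting, unless another is named: enthalpy, ωB97M-V/def2-TZVP//B3LYP-D3(BJ)/def2-SVP, the gas phase, with a barrier measured from the complex of the two partners. For this step the calculation gives a 25.7 kcal/mol barrier in enthalpy above the complex of the two partners at ωB97M-V/def2-TZVP//B3LYP-D3(BJ)/def2-SVP in the gas phase. The blind forecast of 24.0 kcal/mol for the barrier in enthalpy above the complex of the two partners at ωB97M-V/def2-TZVP//B3LYP-D3(BJ)/def2-SVP in the gas phase lies 1.7 kcal/mol under the calculated value and counts as a hit. Across the whole step, the path delivers a reaction energy that comes to -66.0 kcal/mol in enthalpy between the minima at the two ends of the path at ωB97M-V/def2-TZVP//B3LYP-D3(BJ)/def2-SVP in the gas phase.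

Where do the atoms stand at the saddle point? At the aryl-bearing nitrogen, the optimised structure has N5-C8 at 2.31 Å at the transition state. The forecast of 2.30 Å for N5-C8 is 0.01 Å shorter than the calculated value and counts as a hit. Turn to the bromine-bearing carbon, where the structure shows N3-C7 at 2.13 Å. The forecast of 2.15 Å for N3-C7 is 0.02 Å longer than the calculated value and counts as a hit. How do those distances stand against the finished ring? The product has N5-C8 at 1.37 Å at the product end of the path and N3-C7 at 1.36 Å.

What about the electrons? Charges are IAO charges and bond orders are Wiberg bond orders in the IAO basis, at B3LYP-D3(BJ)/def2-SVP. The two forming bonds carry a bond order of 0.23 for N5-C8 at the transition state and a bond order of 0.31 for N3-C7. Inside the azide and the alkyne you find a bond order of 2.14 for N9-N3 and a bond order of 2.44 for C8-C7.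

Does charge pass between the molecules? Start with the orbitals: the gap from the HOMO of partner B to the LUMO of partner A at B3LYP-D3(BJ)/def2-SVP, 4.8 eV, is smaller than the gap from the HOMO of partner A to the LUMO of partner B at B3LYP-D3(BJ)/def2-SVP, 7.2 eV. At the saddle point, partner B has given up 0.04 e of charge at the transition state, and partner A has taken up 0.04 e of charge at the transition state.

So how far have the forming bonds come? N5-C8 stands at 19% of its change in bond order at the transition state, and N3-C7 stands at 23% of its change in bond order. At the transition state, N3-C7 and N5-C8 are about equally far along, with a synchronicity of 0.88 at the transition state. On average the two forming bonds stand at 21% of their change in bond order at the transition state. The blind forecast that the transition state would be central does not hold: the transition state is early.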